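`C[C:4](C)=[CH:8]/[C:2](C)=[CH:5]/C`

Exam question: how does the open chain below close to a ring, where on the path does the transition state lie, and how high is the barrier?

The reacting chain runs C4, C8, C2, C5. C4 carries two methyl groups and no hydrogen. C8, next to it, carries one hydrogen and no other group. C2 carries one methyl group, and C5 carries one methyl group and one hydrogen. So both ends of the chain bear substituents, and the end at C4 bears two of them. The chain holds two double bonds, one between C4 and C8 and one between C2 and C5, and a single bond joins C8 to C2. The reaction as drawn is `C[C:4](C)=[CH:8]/[C:2](C)=[CH:5]/C>>C[C:4]1(C)[CH:8]=[C:2](C)[CH:5]1C`. The drawn product holds a ring of four carbon atoms. C4-C5 is the new bond and closes the ring. C2-C5 drops to a single bond, C4-C8 drops to a single bond, and C2-C8 rises to a double bond. One bond forms and none breaks.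

From the structures alone the forecaster reasoned that this would be the ring closure of a diene. The forecaster expected the closure to run uphill because a conjugated pi bond would give way to a sigma bond in a small ring. It reasoned that the transition state should therefore come late and should look like the ring compound. The forecaster judged that a single concerted motion would carry the chain ends together. It expected one saddle point and no intermediate, so that the path would run in one stage. The forecaster argued that the barrier would start from that of the unsubstituted closure and that the methyl groups at the forming bond would add to it. It guessed a figure for the barrier from that argument.

The answer now turns to the calculation, and two conventions apply to its numbers. Energies are given in electronic energy at B3LYP-D3(BJ)/def2-SVP in the gas phase, unless something else is named, and a barrier is counted from the minimum at the reactant end of the path. The bond orders are of Wiberg's kind, in the IAO basis.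

Along the path the distance to watch is the one between C4 and C5, the two chain ends that carry the methyl groups. Its length and its bond order tell how far the new bond has come at each point. At 25% of the stretch of the path in which the bonds change the electronic energy at B3LYP-D3(BJ)/def2-SVP in the gas phase is 33.5 kcal/mol above the minimum at the reactant end of the path, with C4-C5 at 2.49 Å (bond order 0.19).

The next matter is the place of the saddle point within the stretch in which the bonds change. Where does the transition state lie? The transition state lies at 56% of the stretch of the path in which the bonds change. The forming bond gives a second mark on the same scale. C4-C5 reaches half of its change at 54% of that stretch. The blind forecast that the transition state would be late does not hold: judged by how far the bond changes have come, the transition state is central.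

At the saddle point the atoms of the forming bond are the ones to look at again. At 56% of the stretch of the path in which the bonds change the electronic energy at B3LYP-D3(BJ)/def2-SVP in the gas phase is 42.7 kcal/mol above the minimum at the reactant end of the path, with C4-C5 at 2.20 Å (bond order 0.53). At 56% of that stretch the path is not yet at its end: the energy there lies 34.7 kcal/mol above the minimum at the product end of the path. The step has an 8.0 kcal/mol reaction energy in electronic energy between the minima at the two ends of the path at B3LYP-D3(BJ)/def2-SVP in the gas phase.

How high is the barrier? The calculation gives a barrier in electronic energy above the minimum at the reactant end of the path at B3LYP-D3(BJ)/def2-SVP in the gas phase that comes to 42.7 kcal/mol. Beside it stands a barrier in electronic energy above the minimum at the reactant end of the path at ωB97M-V/def2-TZVP//B3LYP-D3(BJ)/def2-SVP in the gas phase that comes to 43.7 kcal/mol. The blind forecast of 42.0 kcal/mol for the barrier in electronic energy above the minimum at the reactant end of the path at B3LYP-D3(BJ)/def2-SVP in the gas phase lies 0.7 kcal/mol under the calculated value and counts as a hit.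

Does the path run in stages? The blind forecast that the path would run in one stage holds: the path has a single stage.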